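`F[Si:3](F)(F)[CH2:4]/[CH:1]=[CH:6]/c1cccnc1`

One group is exchanged and nothing else: the substituent on C6 is 3-pyridyl in one member and chloro in the other. With labels on the reacting atoms, the two reactions are `F[Si:3](F)(F)[CH2:4]/[CH:1]=[CH:6]/c1cccnc1>>F[Si:3](F)(F)[C@@H:6](c1cccnc1)[CH:1]=[CH2:4]` and `F[Si:3](F)(F)[CH2:4]/[CH:1]=[CH:6]/Cl>>F[Si:3](F)(F)[C@H:6](Cl)[CH:1]=[CH2:4]`.

In both, the trifluorosilyl group moves from C4 to C6. Si3-C6 forms and Si3-C4 breaks in the same step, while C1-C6 drops to a single bond and C4-C1 rises to a double bond. The exchanged group stands directly on C6, an atom that gains a bond. What does the exchange do to the barrier? What happens to the two bonds at silicon? Where does each step end?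

The barrier comes next. The level is ωB97M-V/def2-TZVP//B3LYP-D3(BJ)/def2-SVP in the gas phase and the energies are given in electronic energy, unless something else is named; a barrier is counted from the reactant at its lowest located minimum. On that footing, going from the 3-pyridyl member to the chloro member raises the barrier in electronic energy above the reactant at its lowest located minimum at ωB97M-V/def2-TZVP//B3LYP-D3(BJ)/def2-SVP in the gas phase by 2.2 kcal/mol, from 48.0 kcal/mol to 50.2 kcal/mol.

What do the two transition states look like? By bond order is meant the Wiberg bond order in the IAO basis, by charge the IAO charge, at B3LYP-D3(BJ)/def2-SVP. In the calculation, the transition state is central in both members.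

The exchanged group stands on C6. The bond to ask about is therefore the new one, Si3-C6, set against Si3-C4. How do these two stand in each member? At the transition state of the 3-pyridyl member, Si3-C6 is less advanced than Si3-C4, and at the transition state of the chloro member, Si3-C4 is further along than Si3-C6. Across the pair, the two members are about the same in the mean share of their change in bond order that the two forming and breaking bonds have made and the charge on Si3, all at the transition state.

What charge sits on the two carbons between which silicon moves? At the carbon that gives up silicon, the charge on C4 at the transition state of the chloro member, -0.46 e, is more negative than that at the transition state of the 3-pyridyl member, -0.43 e. The carbon that receives silicon carries a charge of -0.31 e on C6 at the transition state of the 3-pyridyl member, and in the other member a charge of -0.33 e on C6 at the transition state of the chloro member.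

How evenly do the bonds change? The synchronicity at the transition state of the 3-pyridyl member, 0.75, is smaller than that at the transition state of the chloro member, 0.81.

Where does each step end? For the two products, the reaction energy in electronic energy between the reactant and the product, each at its lowest located minimum at ωB97M-V/def2-TZVP//B3LYP-D3(BJ)/def2-SVP in the gas phase for the 3-pyridyl member, 5.5 kcal/mol, and that for the chloro member, 4.8 kcal/mol, are about the same.

The barriers can also be counted with the method of the geometries alone. There, the barrier in electronic energy above the reactant at its lowest located minimum at B3LYP-D3(BJ)/def2-SVP in the gas phase for the 3-pyridyl member, 47.6 kcal/mol, is lower than that for the chloro member, 50.8 kcal/mol.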